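Which groups sit on or next to the reacting atoms? The reaction, drawn with its labels, is `C[c:3]1[cH:4][cH:2]c(=O)o[cH:9]1.c1csc([C:1]#[CH:8])c1>>C[C:3]1=[CH:4][C@@H:2]2C(=O)O[C@H:9]1[CH:8]=[C:1]2c1cccs1`.

The step drawn here, read from left to right, is a Diels-Alder reaction of a 2-pyrone with an alkyne.

What does the ring on the left carry? It is a six-membered ring holding one oxygen atom, with a carbonyl group on the ring carbon beside that oxygen. C2 bears one hydrogen and is bonded to the carbonyl carbon and to C4. C9 bears one hydrogen and is bonded to the ring oxygen and to C3. A methyl group stands on C3, the neighbour of C9.

What does the second molecule carry? It has a thiophene ring joined through the ring carbon beside the sulfur to C1. C8 is the terminal carbon of the triple bond and bears one hydrogen.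

Which bonds are new, and which are gone? Two bonds form, C2-C1 and C9-C8, and none break.

What else differs between the two sides as drawn? C3-C4 rises to a double bond, and C2-C4 and C3-C9 each drop to a single bond. C1-C8 is triple on the left and double on the right.

What is the molecule on the right? It is one bicyclic molecule with C2 and C9 as its bridgeheads, each drawn with a stereo mark. Three two-atom bridges link them: C4 with C3, C1 with C8, and the carbonyl carbon with the ring oxygen.

Reaction energies are differences between the separate, relaxed molecules of the two sides; the comparison is of electronic energies in the gas phase; the geometries come from B3LYP-D3(BJ)/def2-SVP and stay the same at both levels.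

At B3LYP-D3(BJ)/def2-SVP this step's reaction energy is -39.8 kcal/mol; at ωB97M-V/def2-TZVP it is -41.7 kcal/mol: the reaction energy shifts by -1.9 kcal/mol.

Among the 389 steps counted for this class, the median shift is -2.1 kcal/mol, with eight of ten between -3.2 kcal/mol and -1.2 kcal/mol; this step is among those counted and lies inside that span.

Given a further step of the class, the reaction energy at ωB97M-V/def2-TZVP is estimated as the one at B3LYP-D3(BJ)/def2-SVP less 2.1 kcal/mol; 1.1 kcal/mol is the margin, that span's farthest reach from its median; what the margin covers is the shift's spread among the counted steps, not the error of either level.

On this step: -39.8 kcal/mol less 2.1 kcal/mol gives -41.9 kcal/mol, where ωB97M-V/def2-TZVP gives -41.7 kcal/mol; the difference, 0.2 kcal/mol, is inside the margin.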